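`FC(F)(F)[CH:6]=[CH2:7].C1CCC([C:8](=[O:3])[O:4][OH:5])C1>>FC(F)(F)[C@H:6]1[CH2:7][O:5]1.C1CCC([C:8]([OH:3])=[O:4])C1`

`FC(F)(F)[CH:6]=[CH2:7].Fc1cc(F)cc([C:8](=[O:3])[O:4][OH:5])c1>>FC(F)(F)[C@H:6]1[CH2:7][O:5]1.Fc1cc(F)cc([C:8]([OH:3])=[O:4])c1`

The pair shown is made of two reactions of a single class: each time, from left to right as drawn, an epoxidation of an alkene by a peracid (the Prilezhaev reaction).

Both the cyclopentyl member and the 3,5-difluorophenyl member start from the same alkene and end in the same epoxide. On the left-hand side of each stands that alkene, with a trifluoromethyl group on C6 and a methylene end at C7, beside a peracid, whose C8 carries the carbonyl oxygen O3 and is joined through O4 to O5, which holds H5. On the right-hand side of each stand two molecules: the epoxide, a three-membered ring of two carbons and one oxygen, and a carboxylic acid. The ring oxygen is O5, bonded to C6 and C7. The acid has O3 and O4 on C8, with the former H5 on O3. Three bonds are new: C7-O5, C6-O5 and H5-O3. Two are gone: O5-H5 and O5-O4. C7-C6 drops to a single bond, C8-O3 drops to a single bond, and O4-C8 rises to a double bond.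

The one group that is changed is the group on C8: a cyclopentyl ring in the cyclopentyl member, a 3,5-difluorophenyl ring in the 3,5-difluorophenyl member. It sits directly on C8, an atom whose bonds change, in the peracid on the left and in the acid on the right. It has no bond to C6, C7 or O5 on either side. The two fluorines of the 3,5-difluorophenyl ring stand further off, on the ring carbons two places along from the carbon bonded to C8.

Only the level changes; the reaction energies stay electronic and in the gas phase; at neither level is a structure relaxed again: reactants and products stand as optimised at B3LYP-D3(BJ)/def2-SVP; both reaction energies are defined alike: the difference between the separate, relaxed molecules of the two sides, with the left-hand side subtracted; which member has the lower, that is the more negative, reaction energy is said only for differences above 1.0 kcal/mol. The reaction energies at B3LYP-D3(BJ)/def2-SVP are -46.2 kcal/mol (the cyclopentyl member) and -47.9 kcal/mol (the 3,5-difluorophenyl member); the 3,5-difluorophenyl member's reaction energy is the lower of the two, by 1.7 kcal/mol. For the reaction energy at ωB97M-V/def2-TZVP the calculation returns -47.5 kcal/mol for the cyclopentyl member and -49.3 kcal/mol for the 3,5-difluorophenyl member; the 3,5-difluorophenyl member's reaction energy is the lower of the two, by 1.8 kcal/mol. On paper, the 3,5-difluorophenyl member's reaction forwards and the cyclopentyl member's backwards add up to an exchange, whose energy is the 3,5-difluorophenyl member's reaction energy less the cyclopentyl member's. Putting ωB97M-V/def2-TZVP in place of B3LYP-D3(BJ)/def2-SVP shifts the cyclopentyl member's reaction energy by -1.3 kcal/mol and the 3,5-difluorophenyl member's by -1.4 kcal/mol; with its sign, the difference is -1.7 kcal/mol before and -1.8 kcal/mol after the change, 0.1 kcal/mol apart. From 492 reactions of this class 756 pairs were formed and counted: 0.2 kcal/mol is the median size of a difference's change, 1.8 kcal/mol that of a reaction energy's shift; in eight pairs out of ten the change is 0.5 kcal/mol or less; 418 pairs can be ranked at B3LYP-D3(BJ)/def2-SVP, and at ωB97M-V/def2-TZVP the ranking is unchanged in 390, reversed in none and lost, as too close, in 28; this pair is one of the pairs counted for the class. For a pair of the class that was not counted, the difference at B3LYP-D3(BJ)/def2-SVP is kept as the estimate at ωB97M-V/def2-TZVP, with 0.5 kcal/mol either way covering eight cases out of ten; in 390 of the 418 ranked pairs the lower member stays the same; one reaction energy alone shifts by 1.8 kcal/mol in the median, at least double the 0.2 kcal/mol of a difference; the accuracy of either level is not what these counts test. The rule, applied to this pair, misses by 0.1 kcal/mol, within the 0.5 kcal/mol allowed; the ranking is the same both times: the 3,5-difluorophenyl member lies lower at B3LYP-D3(BJ)/def2-SVP and at ωB97M-V/def2-TZVP.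

How often such an estimate holds was counted on some computed cases of the class; for further cases it may hold less often.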